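The bonds that have to be made in `C[c:3]1[n:11][n:7][cH:9][n:10][n:2]1.CC[C:1]#[C:4]C>>CC[C:1]1=[C:4](C)[C@@:3]2(C)[N:11]=[N:7][C@@H:9]1[N:10]=[N:2]2` are C3-C4 and C9-C1. As drawn, from left to right, this step is a Diels-Alder reaction of an azine with an alkyne. The azine is a six-membered ring of four nitrogen atoms and two carbon atoms, read round as C3, N11, N7, C9, N10, N2. Its two carbon atoms stand opposite each other: C3 bears a methyl group and C9 a hydrogen atom. In the alkyne, C1 bears an ethyl group and C4 a methyl group. As drawn, C3 meets C4, the two methyl-bearing carbon atoms, and C9 meets the ethyl-bearing C1. No bond has to be broken outright; the remaining changes are changes of order. C3-N2, C3-N11, N10-C9 and N7-C9 drop to single bonds, N2-N10 and N11-N7 rise to double bonds, and C4-C1, a triple bond in the alkyne, is a double bond in the product. That product is bicyclic: C3 and C9 are its bridgeheads, linked by three bridges of two atoms each, N11-N7, N2-N10 and C4-C1. Electronic energies in the gas phase, barriers from the separated molecules; both levels on geometries from B3LYP-D3(BJ)/def2-SVP. This step's barrier reads 24.9 kcal/mol at B3LYP/def2-SVP and 14.7 kcal/mol at B3LYP-D3(BJ)/def2-SVP, a move by -10.2 kcal/mol. The class's own record, 182 steps computed alike: a median move of -9.1 kcal/mol, eight of ten from -10.9 kcal/mol to -7.2 kcal/mol: this step lies inside that span. On a next step computed alike the B3LYP/def2-SVP barrier and the class's median together estimate the barrier that B3LYP-D3(BJ)/def2-SVP would give, allowance 1.9 kcal/mol: in eight of ten cases or more a counted step stayed within the allowance. Left as they are, this step's two barriers are 10.2 kcal/mol apart; counting the median in, the sum is 15.8 kcal/mol, the distance 1.1 kcal/mol: within the allowance. The 182 steps counted include this step.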